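Notes to self on the aryl shift, working outward from the drawing. The reactant is `C/[N:9]=[C:7](/[O:1][c:8]1ccccc1)C(F)(F)F`: the phenyl ring hangs on O1 through its carbon C8, O1 sits on C7, C7 carries a double bond to N9, and N9 bears a methyl group. C7 also bears the trifluoromethyl group. The step as drawn is `C/[N:9]=[C:7](\C(F)(F)F)[O:1][c:8]1ccccc1>>C[N:9]([C:7](C(F)(F)F)=[O:1])[c:8]1ccccc1`. Atom by atom: C8-N9 forms, C8-O1 breaks, C7-N9 drops to a single bond and O1-C7 rises to a double bond, so the phenyl ring has moved from oxygen to nitrogen and an amide is left.

The second member is `CC/[C:7](=[N:9]\C)[O:1][c:8]1ccccc1`, and its step is drawn the same way. One thing differs: an ethyl group stands on C7 where the trifluoromethyl group stood. C7 neither gains nor loses a neighbour. It joins O1 and N9, the two atoms that hand C8 over, so the change sits next to the reacting atoms.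

What would one say from that alone? The forecaster reasoned that the attack of N9 on C8 would be the demanding part. The forecaster expected an ethyl group to leave the lone pair on N9 available. The forecaster reasoned that a trifluoromethyl group would drain density from N9 and leave it a poorer nucleophile. The forecaster also expected that group to destabilize the positive character on the unit of O1, C7 and N9. It should make O1 a somewhat better leaving group, but the forecaster judged that help to weigh less than the loss at nitrogen. The forecaster expected the ethyl member to have the lower barrier by a moderate margin.

Energies are given in electronic energy at ωB97M-V/def2-TZVP//B3LYP-D3(BJ)/def2-SVP in the gas phase, unless something else is named, and a barrier is counted from the reactant at its lowest located minimum. The blind forecast that the ethyl member would have the lower barrier holds: the barrier in electronic energy above the reactant at its lowest located minimum at ωB97M-V/def2-TZVP//B3LYP-D3(BJ)/def2-SVP in the gas phase for the trifluoromethyl member, 43.6 kcal/mol, is higher than that for the ethyl member, 40.9 kcal/mol. On the size of the gap, the blind forecast of 4.0 kcal/mol for the gap by which the ethyl member would lie below the other, both barriers taken in electronic energy above the reactant at its lowest located minimum at ωB97M-V/def2-TZVP//B3LYP-D3(BJ)/def2-SVP in the gas phase, came out 1.3 kcal/mol too large, which counts as a hit. As one figure from the calculation, the barrier in electronic energy above the reactant at its lowest located minimum at ωB97M-V/def2-TZVP//B3LYP-D3(BJ)/def2-SVP in the gas phase of the trifluoromethyl member lies 2.7 kcal/mol above that of the ethyl member.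

Now the transition states, one bond at a time. Bond orders are Wiberg bond orders in the IAO basis and charges are IAO charges, at B3LYP-D3(BJ)/def2-SVP. The varied group sits one atom away from N9. The bond to ask about is C8-N9, and then C8-O1, its partner at the same carbon. How far has each come? C8-O1 and C8-N9 are about equally far along at the transition state of the trifluoromethyl member. Setting the ethyl member beside it, the two members are about the same in the mean share of their change in bond order that the two forming and breaking bonds have made, the charge on C8, the charge on O1, the charge on N9 and the synchronicity, all at the transition state. For the place of the saddle point on the path, the transition state is central in both members.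

Then where the step ends, with the amide `CN(C(=O)C(F)(F)F)c1ccccc1` for one member and `CCC(=O)N(C)c1ccccc1` for the other. The reaction energy in electronic energy between the separate, relaxed molecules of the two sides at ωB97M-V/def2-TZVP//B3LYP-D3(BJ)/def2-SVP in the gas phase for the ethyl member, -20.7 kcal/mol, and that for the trifluoromethyl member, -21.6 kcal/mol, are about the same. One last check, on the geometry's own level: the barrier in electronic energy above the reactant at its lowest located minimum at B3LYP-D3(BJ)/def2-SVP in the gas phase for the ethyl member, 40.5 kcal/mol, is lower than that for the trifluoromethyl member, 43.7 kcal/mol.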